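`O=c1o[cH:6][cH:5][cH:4][cH:9]1.CC(=O)/[CH:3]=[CH:7]/C(F)(F)F>>CC(=O)[C@H:3]1[C@@H:9]2C(=O)O[C@@H:6]([CH:5]=[CH:4]2)[C@@H:7]1C(F)(F)F`

`O=c1o[cH:6][cH:5][cH:4][cH:9]1.CC(=O)/[CH:3]=[CH:7]/Cl>>CC(=O)[C@@H:3]1[C@H:9]2C(=O)O[C@H:6]([CH:5]=[CH:4]2)[C@H:7]1Cl`

The two reactions drawn here belong to one class: read from left to right, each is a Diels-Alder reaction of a 2-pyrone with an alkene.

The single change between the two structures is the group on C7: the trifluoromethyl member carries a trifluoromethyl group on that carbon, the chloro member a chlorine atom. All other atoms of the two reactant pairs are the same. The pyrone is a six-membered ring of five carbons and one oxygen, with a carbonyl group beside the ring oxygen. In it, C6 is bonded to the ring oxygen and C9 to the carbonyl carbon; C9, C4, C5 and C6 make up the diene, with double bonds C9-C4 and C5-C6. The alkene partner in each member is a ketone: an acetyl group sits on C3, which is double-bonded to C7.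

In both reactions two bonds form, C9-C3 and C6-C7, and no bond breaks as drawn. C3-C7 drops to a single bond, C9-C4 and C5-C6 each drop to a single bond, and C4-C5 rises to a double bond. The varied group stands on a reacting atom: C7 gains the new bond to C6. The acetyl group stands on the other alkene carbon, C3, which gains the new bond to C9.

Each product is a bridged bicycle in which three bridges link C9 and C6: C4-C5, which carries the remaining double bond; C3-C7; and the lactone unit of carbonyl carbon and ring oxygen. The acetyl group remains on C3, and C7 keeps the trifluoromethyl group in the trifluoromethyl member and the chlorine atom in the chloro member. C3, C6, C7 and C9 are stereocentres in both drawn products.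

One set of geometries, from the gas phase, serves both media; the two barriers have the same kind of zero: the separated molecules; a gap is called only where it is larger than 1.0 kcal/mol; electronic energy and the level B3LYP-D3(BJ)/def2-SVP apply to every barrier here. The trifluoromethyl member's barrier stands at 10.8 kcal/mol and the chloro member's at 15.0 kcal/mol in the gas phase: the two lie 4.2 kcal/mol apart, and the trifluoromethyl member has the lower barrier. For the trifluoromethyl member the barrier in a conductor-like polarizable continuum model of toluene is 11.1 kcal/mol, for the chloro member it is 15.1 kcal/mol; the trifluoromethyl member's is the lower by 4.0 kcal/mol. From the gas phase to the conductor-like model of toluene the trifluoromethyl member's barrier moves by +0.3 kcal/mol and the chloro member's by +0.1 kcal/mol; the gap between the two, counted as the chloro member's barrier less the trifluoromethyl member's, changes from +4.2 kcal/mol to +4.0 kcal/mol, by 0.2 kcal/mol. Among 183 counted pairs that 132 reactions of the class form, 0.3 kcal/mol is the median size of a barrier's move and 0.3 kcal/mol that of a gap's; eight of ten gaps move by 0.6 kcal/mol or less; of the 132 pairs whose gap is called in the gas phase, the order in the conductor-like model of toluene is the same in 124, the reverse in none and too close to call in 8; this pair is one of those counted. Where a further pair of the class comes in, the gap in the gas phase stands for the gap in the conductor-like model of toluene, give or take 0.6 kcal/mol in eight cases of ten; a single barrier moves no further here than a gap: 0.3 kcal/mol in the median against 0.3 kcal/mol; how true the continuum model is lies outside these numbers. With 0.2 kcal/mol, the move of this pair's gap lies within the allowance of 0.6 kcal/mol; the order of the two holds, with the trifluoromethyl member the lower in the gas phase as in the conductor-like model of toluene.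

How often such an estimate holds was counted on some computed cases of the class; for further cases it may hold less often.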